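Look first at what sits around the reacting atoms in `COC(OC)[CH2:5][OH:7].C[N:3]=[CH2:1]>>COC(OC)[CH:5]=[O:7].C[NH:3][CH3:1]`. On the left, C5 carries the hydroxyl group O7-H7, the hydrogen H5, one more hydrogen and a neighbouring carbon with two methoxy groups on it. In the other reactant, C1 is a methylene end joined by a double bond to N3, and N3 bears a methyl group. No metal, acid or base appears on either side of the arrow.

As drawn, from left to right, this step is an uncatalysed transfer of two hydrogens from an alcohol to an imine.

What must change? H5 moves from C5 to C1, and H7 moves from O7 to N3. So H5-C1 and H7-N3 form; H5-C5 and O7-H7 break. C5-O7 rises to a double bond, and C1-N3 drops to a single bond.

What could you say from the structures alone? The forecaster reasoned that the lack of any acid, base or metal to polarise the partners would weigh on the barrier. It reasoned that the two oxygens one carbon from C5 should make that carbon less willing to release H5, and that the barrier should stand above that of a plain primary alcohol. The forecaster thought N3 basic enough to take H7 readily, so H7-N3 should form ahead of H5-C1. The forecaster expected both transfers to pass through a single saddle with no intermediate shelf, so the path should run in one stage. The forecaster expected the transition state near the middle, since the reaction should be roughly thermoneutral in bond count.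

Now open the calculation. The level is B3LYP-D3(BJ)/def2-SVP in the gas phase, the energies are given in electronic energy and a barrier is counted from the complex of the two partners, unless something else is named. Charges are IAO charges and bond orders are Wiberg bond orders in the IAO basis.

How far have the four bonds come at the saddle? The blind forecast that the transition state would be central holds: the four forming and breaking bonds have made 49% of their change in bond order at the transition state, on average: by that measure (under 40% early, over 60% late) it is central; where it lies on the way, in per cent of the stretch, is another measure. And where does it lie on the way? The transition state is reached at 45% of the stretch of the path in which the bonds change. Look there at H5 between C5 and C1, and at H7 between O7 and N3: 45% of the way along the stretch of the path in which the bonds change, the electronic energy at B3LYP-D3(BJ)/def2-SVP in the gas phase lies 27.7 kcal/mol above the complex of the two partners; H5-C1 measures 1.54 Å (bond order 0.32), H7-N3 measures 1.14 Å (0.60), H5-C5 measures 1.26 Å (0.60), O7-H7 measures 1.37 Å (0.29).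

What does this saddle cost you? The calculation puts it at a 34.9 kcal/mol barrier at ωB97M-V/def2-TZVP//B3LYP-D3(BJ)/def2-SVP in the gas phase, in electronic energy, above the complex of the two partners. Beside that figure stands a 27.7 kcal/mol barrier at B3LYP-D3(BJ)/def2-SVP in the gas phase, in electronic energy, above the complex of the two partners. The blind forecast of 34.0 kcal/mol for the barrier in electronic energy above the complex of the two partners at B3LYP-D3(BJ)/def2-SVP in the gas phase proved 6.3 kcal/mol too high.

Do the bonds change together or one after the other? The blind forecast that the path would run in one stage holds: along the path the bonds change in one stage. On the sequence of the two forming bonds, the forecast that H7-N3 would change before H5-C1 along the path has the numbers leaning in its favour: they put H7-N3 ahead, though not by enough on every measure for a firm call.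

Next, keep your eye on H5-C5 and O7-H7: 75% of the way along the stretch of the path in which the bonds change, the electronic energy at B3LYP-D3(BJ)/def2-SVP in the gas phase lies 13.4 kcal/mol above the complex of the two partners; H5-C1 measures 1.15 Å (bond order 0.79), H7-N3 measures 1.02 Å (0.82), H5-C5 measures 1.68 Å (0.14), O7-H7 measures 1.66 Å (0.09). The point at 75% of that stretch is not the path's end: its energy stands 13.7 kcal/mol above the minimum at the product end of the path. For the whole step the calculation gives a reaction energy of -0.3 kcal/mol at B3LYP-D3(BJ)/def2-SVP in the gas phase, in electronic energy, between the minima at the two ends of the path.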